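Student: Starting from `C[N-:1][N+:6]#[C:3]C(F)(F)F` and `FC(F)(F)C[C:2]#[CH:4]`, which carbon of the triple bond ends up on nitrogen?

Tutor: We can begin with the drawings alone. In the nitrogen-bearing molecule, N1 carries the methyl group, N6 stands between N1 and C3, and C3 carries a trifluoromethyl group. The two ends of that chain, N1 and C3, are the atoms that take new bonds. In the alkyne, C4 is the terminal carbon with its hydrogen, and C2 is the substituted carbon, joined to a methylene group that bears a second trifluoromethyl group. Two chain ends and two alkyne carbons can be paired in two ways, and that pairing is the fork.

One way is the substituted carbon at nitrogen path, drawn as `C[N-:1][N+:6]#[C:3]C(F)(F)F.FC(F)(F)C[C:2]#[CH:4]>>C[n:1]1[n:6][c:3](C(F)(F)F)[cH:4][c:2]1CC(F)(F)F`. Here C3-C4 forms and N1-C2 forms, and the product is `Cn1nc(C(F)(F)F)cc1CC(F)(F)F`. The other way is the substituted carbon at carbon path, drawn as `C[N-:1][N+:6]#[C:3]C(F)(F)F.FC(F)(F)C[C:2]#[CH:4]>>C[n:1]1[n:6][c:3](C(F)(F)F)[c:2](CC(F)(F)F)[cH:4]1`. Here C3-C2 forms and N1-C4 forms, and the product is `C[n:1]1[cH:4][c:2](CC(F)(F)F)[c:3](C(F)(F)F)[n:6]1`. Both products are five-membered rings built from N1, N6, C3, C2 and C4. The difference lies in the side chain on C2, which stands next to N1 in one ring and next to C3 in the other.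

So three things are open. How far have the new bonds come at each transition state? What barrier does each path have? And where do the two transition states differ?

Take the bonds. In each transition state the reacting atoms form a ring of five atoms. For the progress figures, the bond orders are of Wiberg's kind, in the IAO basis and the charges are IAO charges, at B3LYP-D3(BJ)/def2-SVP. In the calculation, C3-C4 stands at 17% of its change in bond order at the transition state of the substituted carbon at nitrogen path, and N1-C2 stands at 12% of its change in bond order. Turning to the other pairing, C3-C2 stands at 16% of its change in bond order at the transition state of the substituted carbon at carbon path, and N1-C4 stands at 14% of its change in bond order. C3-C2 and N1-C4 are about equally far along at the transition state of the substituted carbon at carbon path. Seen across the fork, the transition state is early in both paths.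

Now the height of each path. Unless the sentence names something else, read every energy as electronic energy at ωB97M-V/def2-TZVP on geometries from B3LYP-D3(BJ)/def2-SVP in the gas phase and every barrier as measured from the separated molecules. With that settled, the barrier in electronic energy above the separated molecules at ωB97M-V/def2-TZVP//B3LYP-D3(BJ)/def2-SVP in the gas phase on the substituted carbon at nitrogen path, 7.5 kcal/mol, and that on the substituted carbon at carbon path, 8.0 kcal/mol, are about the same. Put as a gap, the barrier in electronic energy above the separated molecules at ωB97M-V/def2-TZVP//B3LYP-D3(BJ)/def2-SVP in the gas phase of the substituted carbon at carbon path and that of the substituted carbon at nitrogen path lie 0.5 kcal/mol apart, which counts as about the same. On your question of which carbon goes to nitrogen, the substituted carbon at nitrogen path and the substituted carbon at carbon path lie too close to name a winner.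

What about the finished rings? The reaction energy in electronic energy between the separate, relaxed molecules of the two sides at ωB97M-V/def2-TZVP//B3LYP-D3(BJ)/def2-SVP in the gas phase on the substituted carbon at nitrogen path, -119.2 kcal/mol, and that on the substituted carbon at carbon path, -118.9 kcal/mol, are about the same.

Next, set the two transition states side by side. What charge does C3 carry, the atom that takes a new carbon neighbour on either path? The charge on C3 at the transition state of the substituted carbon at nitrogen path, -0.06 e, is more positive than that at the transition state of the substituted carbon at carbon path, -0.09 e. And N1, the atom at the other end of the chain? The charge on N1 at the transition state of the substituted carbon at nitrogen path, -0.19 e, is more negative than that at the transition state of the substituted carbon at carbon path, -0.16 e. Turning to the alkyne carbons, the calculation has a charge of -0.22 e on C4 at the transition state of the substituted carbon at nitrogen path beside a charge of -0.02 e on C2. The other transition state has a charge of -0.05 e on C2 at the transition state of the substituted carbon at carbon path beside a charge of -0.20 e on C4.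

A second pair of barriers comes from the geometry calculations themselves, where the barrier in electronic energy above the separated molecules at B3LYP-D3(BJ)/def2-SVP in the gas phase on the substituted carbon at nitrogen path, 2.9 kcal/mol, and that on the substituted carbon at carbon path, 3.2 kcal/mol, are about the same.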